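The two reactants are `C/[CH:2]=[CH:7]\N`, a propene chain that carries an amino group on C7 and a terminal carbon on C2, and `C[NH:1][CH:3]=O`, in which N1 bears a carbon substituent and one hydrogen and is bonded to the formyl carbon C3. The product `C[C@H:2]([C@H:7](N)[CH:3]=O)[NH:1]C` is a single open chain. Reading the labels across the arrow gives the bookkeeping. C3 is now attached to C7, so C3-C7 forms. N1 is now attached to C2, so N1-C2 forms. N1 and C3 are no longer neighbours, so N1-C3 breaks. C7-C2 is drawn double in the reactant and single in the product, so it drops to a single bond. The formyl group keeps its oxygen and its hydrogen, and N1 keeps its hydrogen. In effect the two ends of one bond are laid across the two carbons of the other molecule, and the reacting atoms N1, C3, C7 and C2 form a ring of four atoms at the transition state.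

How high is the climb through such a ring, and what can be said about it when only related cases are at hand? A set of related cases is needed for that.

What makes these reactions one class: C3-C7 and N1-C2 form, N1-C3 breaks, and C7-C2 changes its bond order; two reactant molecules; the RGD1 data set, computed anew at B3LYP-D3(BJ)/def2-SVP. Nothing else is shared by rule. The numbers of the class are counted over 47 of the reactions of this class from the RGD1 data set that we have computed anew, each with a path of our own that joins its two ends.

For what comes next, energies are given in electronic energy at ωB97M-V/def2-TZVP//B3LYP-D3(BJ)/def2-SVP in the gas phase, unless something else is named, and a barrier is counted from the complex of the two partners. The anchor drawn from this set is a median barrier of the class of 56.5 kcal/mol in electronic energy above the complex of the two partners. Applied to the present pair of molecules, the class card's estimate of 56.4 kcal/mol for the barrier in electronic energy above the complex of the two partners at ωB97M-V/def2-TZVP//B3LYP-D3(BJ)/def2-SVP in the gas phase, made without this reaction, came out 4.9 kcal/mol too low. How trustworthy is a number obtained in this way? Tested on its own set, the procedure shows a mean absolute error of 7.3 kcal/mol for the card's own estimate of the barrier in electronic energy (the median of the other members), each member left out in turn, and for 15% of the members the left-out estimate lies within two kcal/mol of the calculated barrier.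

The optimised path of this reaction itself has a barrier of 61.3 kcal/mol in electronic energy above the complex of the two partners at ωB97M-V/def2-TZVP//B3LYP-D3(BJ)/def2-SVP in the gas phase. Between its end points the calculation finds a reaction energy of 6.7 kcal/mol in electronic energy between the minima at the two ends of the path at ωB97M-V/def2-TZVP//B3LYP-D3(BJ)/def2-SVP in the gas phase.

What remains is the geometry of the four-atom ring. For the carbon-carbon contact the set spans the range between a 10th-percentile C3-C7 length of 1.60 Å at the transition states of the class and a 90th-percentile C3-C7 length of 2.14 Å. For the nitrogen-carbon contact that closes, the corresponding marks are a 10th-percentile N1-C2 length of 1.61 Å and a 90th-percentile N1-C2 length of 2.13 Å. Where does the present saddle point lie? Its optimised structure has 1.87 Å for C3-C7 and 2.09 Å for N1-C2 and 1.54 Å for N1-C3 at the transition state. Against these values the transferred lengths can be judged bond by bond. For the new carbon-carbon bond, the class card's estimate of 1.78 Å for C3-C7 at the transition state, made without this reaction, came out 0.09 Å too short. For the new bond to nitrogen, the class card's estimate of 2.02 Å for N1-C2 at the transition state, made without this reaction, came out 0.07 Å too short. For the bond that is given up, the class card's estimate of 1.54 Å for N1-C3 at the transition state, made without this reaction, came out exactly right. Lengths of unlike bonds do not say directly how far a bond has changed, and bond orders serve for that; the bond orders are of Wiberg's kind, in the IAO basis, at B3LYP-D3(BJ)/def2-SVP. Which of the two new bonds has come further? By this measure C3-C7 is further along than N1-C2 at the transition state. For the two bonds at nitrogen, at the transition state, N1-C2 and N1-C3 are about equally far along. As for the place of the barrier top along the path, the saddle point is central.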